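`Cc1c(CN2CCNCC2)[n:2][n:8](-[c:5]2[c:3](Cl)cc(Cl)c[cH:4]2)[c:6]1-[c:1]1ccc(Cl)cc1`
`c1ccc(Cc2c(-[c:14]3cn(-c4ccccc4)[n:12][c:11]3-[c:15]3[cH:9]ccc[c:13]3[Cl:10])nc3ccccn23)cc1`

The bond that turns is N8-C5 in compound P, `Cc1c(CN2CCNCC2)[n:2][n:8](-[c:5]2[c:3](Cl)cc(Cl)c[cH:4]2)[c:6]1-[c:1]1ccc(Cl)cc1`, and C15-C11 in compound Q, `c1ccc(Cc2c(-[c:14]3cn(-c4ccccc4)[n:12][c:11]3-[c:15]3[cH:9]ccc[c:13]3[Cl:10])nc3ccccn23)cc1`. Both bonds tie a five-membered ring holding adjacent nitrogens to a benzene ring that carries a chlorine beside the bond. In each the step is a turn about the bond that joins two aromatic rings, by way of the flat form. The drawings part at the pivot itself: in compound P the five-membered ring holds the bond at its nitrogen N8, while in compound Q it holds the bond at its carbon C11. OrbMol v2 (a neural network potential) produced both geometries and energies.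

Take compound P first. Next to the axis of compound P, C6 bears an aryl ring, N2 is bare, C3 bears a chlorine and C4 bears a hydrogen. A second chlorine sits on that benzene ring at the far end from C5. Going through the plane brings C6 of compound P past C4 and N2 past C3. The twist of one ring against the other of compound P goes from about 75° at the start to 1° in the transition state and to about 70° at the end. Where C6 of compound P passes C4, C1···H4 closes to 2.20 Å at the saddle point. C6-C1 of compound P turns as well on the way. That bond leads to a benzene ring with a chlorine at its far end. Barriers count from the first minimum, as gas-phase electronic energy. The full turn takes a climb of 11.2 kcal/mol to the saddle point for compound P. A single starting conformer stands behind each barrier. End minus start of compound P comes to 0.1 kcal/mol, and the two count as level.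

Now for the second drawing, where Cl10 is the lone chlorine on its benzene ring. Around C15-C11 of compound Q, C14 bears an aryl ring, N12 is bare, C13 bears a chlorine and C9 bears a hydrogen. The group on C14 is a fused pair of five- and six-membered rings with a benzyl group attached. In the flat form of compound Q C13 lines up with N12, and C9 with C14. The angle between the two ring planes of compound Q goes from about 30° at the start to 12° in the transition state and to about 50° at the end. Where C13 of compound Q passes N12, the nearest approach is Cl10···N12 at 2.89 Å. The turn here costs a 2.9 kcal/mol barrier for compound Q. The end of compound Q lies at 0.0 kcal/mol against the start, which counts as level.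

The potential was trained to match ωB97M-V in def2-TZVPD. Each path runs from the start through the saddle point to the end, with the rings passing in the order given above. A single saddle point was found for each molecule, and others may exist. Compound P carries a piperazine ring on a methylene link and a methyl group on its five-membered ring, and compound Q carries a phenyl group on its other ring nitrogen. These molecules differ in more than the groups next to the axis. With that in mind, here is the gap between the two. The barrier of compound P is 8.3 kcal/mol higher than that of compound Q.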